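The 3,5-difluorophenyl member: `C[C:6]([CH3:4])=[CH:8]/[CH:9]=[N:5]/c1cc(F)cc(F)c1>>C[C:6](=[CH2:4])/[CH:8]=[CH:9]\[NH:5]c1cc(F)cc(F)c1`. The cyclopropyl member: `C[C:6]([CH3:4])=[CH:8]/[CH:9]=[N:5]/C1CC1>>C[C:6](=[CH2:4])/[CH:8]=[CH:9]\[NH:5]C1CC1`.

The two reactions shown share their class: either one, taken from left to right as drawn, is a [1,5] sigmatropic shift of hydrogen from a methyl group, cis to the imine carbon and facing the lone pair of nitrogen, to the nitrogen of a 1-azadiene, giving a dienamine.

The single change between the two structures lies on N5: the 3,5-difluorophenyl member has a 3,5-difluorophenyl ring there, the cyclopropyl member a cyclopropyl ring. On the left-hand side of each reaction, N5 is double-bonded to C9, C9 is singly bonded to C8, and C8 is double-bonded to C6, which carries two methyl groups; C4 is the carbon of one of them, and it bears H4. On the right-hand side of each reaction, N5 carries the former H4 and C4 is a terminal methylene carbon. The same bonds change in both members. The H4-N5 bond forms and the H4-C4 bond breaks. C4-C6 and C8-C9 each rise to a double bond. C6-C8 and C9-N5 each drop to a single bond. The varied group is attached directly to N5 through a ring carbon on both sides, so it stands on an atom whose bonds change. C9 lies one atom beyond N5 as counted from the group, and C8, C6 and C4 lie beyond C9 along the chain.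

Gas phase and electronic energy are common to the four reaction energies; a reaction energy is, for both members, the difference between the reactant and the product, each at its lowest located minimum, left-hand side subtracted from right-hand side; reaction energies are ranked with their signs, the more negative being the lower, and not ranked at 1.0 kcal/mol or less apart; reactants and products keep the structures optimised at B3LYP-D3(BJ)/def2-SVP, at whichever level their energy is computed.

The 3,5-difluorophenyl member has a reaction energy of 1.2 kcal/mol at B3LYP-D3(BJ)/def2-SVP, the cyclopropyl member one of 6.0 kcal/mol: the 3,5-difluorophenyl member is lower in reaction energy by 4.8 kcal/mol.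

The 3,5-difluorophenyl member's reaction energy at B3LYP-D3(BJ)/def2-TZVP amounts to 1.6 kcal/mol, the cyclopropyl member's to 6.5 kcal/mol: the 3,5-difluorophenyl member is lower in reaction energy by 4.9 kcal/mol.

The cyclopropyl member's reaction energy less the 3,5-difluorophenyl member's equals the energy of an exchange on paper, in which the cyclopropyl member's reaction runs forwards and the 3,5-difluorophenyl member's backwards.

As the level changes, the 3,5-difluorophenyl member's reaction energy shifts by +0.4 kcal/mol, the cyclopropyl member's by +0.5 kcal/mol; that takes the difference from +4.8 kcal/mol to +4.9 kcal/mol: a change of 0.1 kcal/mol.

The count for this class covers 57 pairs built from 46 reactions: a pair's difference changes by a median of 0.2 kcal/mol, against 0.3 kcal/mol for a reaction energy alone, both as sizes; in eight pairs out of ten the change is 0.8 kcal/mol or less; ranking is possible at B3LYP-D3(BJ)/def2-SVP for 50 pairs: at B3LYP-D3(BJ)/def2-TZVP the ranking comes out the same in 46, opposite in none, too close to call in 4; this pair is part of that count.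

In the case of one more pair from this class, the difference at B3LYP-D3(BJ)/def2-SVP serves as the estimate at B3LYP-D3(BJ)/def2-TZVP, to within 0.8 kcal/mol eight times out of ten; of the 50 ranked pairs the ranking survives in 46; single reaction energies are shifted more, but less than twice as much: 0.3 kcal/mol against 0.2 kcal/mol in the median; agreement between the two settings is counted; the accuracy of either level is a separate matter.

This pair's own difference changes by 0.1 kcal/mol between the two settings, within the rule's 0.8 kcal/mol; the ranking is the same both times: the 3,5-difluorophenyl member lies lower at B3LYP-D3(BJ)/def2-SVP and at B3LYP-D3(BJ)/def2-TZVP.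

How often such an estimate holds was counted on some computed cases of the class; for further cases it may hold less often.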